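`CC(=O)/[C:6](C)=[S+:2]/[O-:3].c1coc(C[C:4]#[CH:8])n1`

Start with the ring of five reacting atoms at the saddle point: C6, S2, O3, C8 and C4. The reaction as drawn is `CC(=O)/[C:6](C)=[S+:2]/[O-:3].c1coc(C[C:4]#[CH:8])n1>>CC(=O)[C@:6]1(C)[S:2][O:3][CH:8]=[C:4]1Cc1ncco1`. What do you see on the left? S2 carries a formal positive charge, O3 a formal negative charge, and C6 is double-bonded to S2; C6 also bears a methyl group and an acetyl group. In the partner, C4 and C8 are the two ends of a triple bond: C8 carries a hydrogen, and C4 carries a methylene group joined to the oxazole ring. And on the right? C6-C4 forms, O3-C8 forms, C6-S2 drops to a single bond, and C4-C8 stands as a double bond. As drawn, from left to right, this step is a 1,3-dipolar cycloaddition of a sulfine (a thiocarbonyl oxide) to an alkyne. This sulfine has two forms, and this step starts from the one with the larger group on carbon across from the oxygen; its barrier and reaction energy count from that form alone.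

The saddle point and the minima on both sides were optimised at B3LYP-D3(BJ)/def2-SVP in gas phase, and every other level you meet today is a single point on those geometries. The transition state is s-trans: the oxygen of the carbonyl group on C6 lies on the side of its bond to C6 away from the double bond C6-S2. How high is the barrier on these structures? And how far apart do the levels stand on this one saddle point?

Here the level is B3LYP-D3(BJ)/def2-SVP in the gas phase, energies are told in electronic energy and a barrier is measured from the separated molecules, save where something else is named. On that footing the calculation gives a barrier of 11.7 kcal/mol at B3LYP-D3(BJ)/def2-SVP in the gas phase, in electronic energy, above the separated molecules. Swap the basis set and you have a barrier of 11.4 kcal/mol at B3LYP-D3(BJ)/6-31G(d)//B3LYP-D3(BJ)/def2-SVP in the gas phase, in electronic energy, above the separated molecules. Next comes a barrier of 23.3 kcal/mol at B3LYP/def2-SVP//B3LYP-D3(BJ)/def2-SVP in the gas phase, in electronic energy, above the separated molecules. Its partner on the other basis set shows a barrier of 23.0 kcal/mol at B3LYP/6-31G(d)//B3LYP-D3(BJ)/def2-SVP in the gas phase, in electronic energy, above the separated molecules. Turn to another functional on the basis set of the geometry's level, and you find a barrier of 11.7 kcal/mol at PBE0-D3(BJ)/def2-SVP//B3LYP-D3(BJ)/def2-SVP in the gas phase, in electronic energy, above the separated molecules. The remaining level, with its own functional and its own basis set, comes to a barrier of 23.3 kcal/mol at ωB97M-V/def2-TZVP//B3LYP-D3(BJ)/def2-SVP in the gas phase, in electronic energy, above the separated molecules.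

What do these levels say of the two sides of the reaction? The geometry's own level has a reaction energy of -63.3 kcal/mol at B3LYP-D3(BJ)/def2-SVP in the gas phase, in electronic energy, between the separate, relaxed molecules of the two sides. Swapping the basis set brings a reaction energy of -61.7 kcal/mol at B3LYP-D3(BJ)/6-31G(d)//B3LYP-D3(BJ)/def2-SVP in the gas phase, in electronic energy, between the separate, relaxed molecules of the two sides. Next in line stands a reaction energy of -51.1 kcal/mol at B3LYP/def2-SVP//B3LYP-D3(BJ)/def2-SVP in the gas phase, in electronic energy, between the separate, relaxed molecules of the two sides. Its partner shows a reaction energy of -49.5 kcal/mol at B3LYP/6-31G(d)//B3LYP-D3(BJ)/def2-SVP in the gas phase, in electronic energy, between the separate, relaxed molecules of the two sides. The other functional on the same basis set has a reaction energy of -70.2 kcal/mol at PBE0-D3(BJ)/def2-SVP//B3LYP-D3(BJ)/def2-SVP in the gas phase, in electronic energy, between the separate, relaxed molecules of the two sides. The remaining level gives you a reaction energy of -51.5 kcal/mol at ωB97M-V/def2-TZVP//B3LYP-D3(BJ)/def2-SVP in the gas phase, in electronic energy, between the separate, relaxed molecules of the two sides.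

And the barrier shifts, level against level? Take them in the same order. For the basis set, from B3LYP-D3(BJ)/def2-SVP to B3LYP-D3(BJ)/6-31G(d)//B3LYP-D3(BJ)/def2-SVP the barrier, counted from the separated molecules, moves by 0.3 kcal/mol: the two values count as about the same; both barriers are in electronic energy in the gas phase. Next, from B3LYP-D3(BJ)/def2-SVP to B3LYP/def2-SVP//B3LYP-D3(BJ)/def2-SVP the barrier, counted from the separated molecules, rises by 11.6 kcal/mol; both barriers are in electronic energy in the gas phase. Then from B3LYP-D3(BJ)/def2-SVP to B3LYP/6-31G(d)//B3LYP-D3(BJ)/def2-SVP the barrier, counted from the separated molecules, rises by 11.3 kcal/mol; both barriers are in electronic energy in the gas phase. With the other functional, from B3LYP-D3(BJ)/def2-SVP to PBE0-D3(BJ)/def2-SVP//B3LYP-D3(BJ)/def2-SVP the barrier, counted from the separated molecules, moves by 0.0 kcal/mol: the two values count as about the same; both barriers are in electronic energy in the gas phase. Finally, from B3LYP-D3(BJ)/def2-SVP to ωB97M-V/def2-TZVP//B3LYP-D3(BJ)/def2-SVP the barrier, counted from the separated molecules, rises by 11.6 kcal/mol; both barriers are in electronic energy in the gas phase.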